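Which bonds have to be made and broken in `FC(F)/[C:7](=[CH:1]\COC[CH:3]=[CH2:9])[CH:2]=[CH2:4]>>FC(F)[C:7]1=[CH:2][CH2:4][CH2:9][C@@H:3]2COC[C@@H:1]21`? You can read that off the structures. Two bonds form, C1-C3 and C4-C9. No bond breaks outright, yet the double bonds shift: C1-C7, C2-C4 and C3-C9 each drop to a single bond, and C7-C2 rises to a double bond.

As drawn, from left to right, this step is an intramolecular Diels-Alder reaction.

What holds the reacting ends in one molecule? Follow the chain from C1: a methylene group, an oxygen atom, a second methylene group, and you are at C3. So the new C1-C3 bond closes a five-membered ring that contains the oxygen. The new C4-C9 bond closes a six-membered ring of carbon atoms, C7, C2, C4, C9, C3 and C1, and the difluoromethyl group stays on C7 in the product.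

The saddle point and the minima on both sides were optimised at B3LYP-D3(BJ)/def2-SVP, in the gas phase, and the saddle point has a cis ring fusion. Every other level here is a single point on those structures. So you have two questions. How high is the barrier at each level? And by how much does each single point differ from the geometry's own level?

Start with the convention: unless something else is named, barriers are counted from the reactant at its lowest located minimum and given in electronic energy, in the gas phase, at B3LYP-D3(BJ)/def2-SVP. The geometry's own level gives a 19.9 kcal/mol barrier at B3LYP-D3(BJ)/def2-SVP in the gas phase, in electronic energy, above the reactant at its lowest located minimum. The first single point comes to a 22.4 kcal/mol barrier at M06-2X/6-311+G(d,p)//B3LYP-D3(BJ)/def2-SVP in the gas phase, in electronic energy, above the reactant at its lowest located minimum. Next in the series stands a 23.1 kcal/mol barrier at M06-2X/def2-TZVP//B3LYP-D3(BJ)/def2-SVP in the gas phase, in electronic energy, above the reactant at its lowest located minimum. The series closes with an 18.1 kcal/mol barrier at PBE0-D3(BJ)/def2-TZVP//B3LYP-D3(BJ)/def2-SVP in the gas phase, in electronic energy, above the reactant at its lowest located minimum.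

And the far end of the path? Here the geometry's own level has a -41.3 kcal/mol reaction energy at B3LYP-D3(BJ)/def2-SVP in the gas phase, in electronic energy, between the reactant and the product, each at its lowest located minimum. The first single point comes to a -43.4 kcal/mol reaction energy at M06-2X/6-311+G(d,p)//B3LYP-D3(BJ)/def2-SVP in the gas phase, in electronic energy, between the reactant and the product, each at its lowest located minimum. Next in the series stands a -42.3 kcal/mol reaction energy at M06-2X/def2-TZVP//B3LYP-D3(BJ)/def2-SVP in the gas phase, in electronic energy, between the reactant and the product, each at its lowest located minimum. The series closes with a -48.8 kcal/mol reaction energy at PBE0-D3(BJ)/def2-TZVP//B3LYP-D3(BJ)/def2-SVP in the gas phase, in electronic energy, between the reactant and the product, each at its lowest located minimum.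

Now go back to the barriers and set each single point against the geometry's own level, in the same order. From B3LYP-D3(BJ)/def2-SVP to M06-2X/6-311+G(d,p)//B3LYP-D3(BJ)/def2-SVP the barrier, counted from the reactant at its lowest located minimum, rises by 2.5 kcal/mol; both barriers are in electronic energy in the gas phase. For the next one, from B3LYP-D3(BJ)/def2-SVP to M06-2X/def2-TZVP//B3LYP-D3(BJ)/def2-SVP the barrier, counted from the reactant at its lowest located minimum, rises by 3.2 kcal/mol; both barriers are in electronic energy in the gas phase. And for the last, from B3LYP-D3(BJ)/def2-SVP to PBE0-D3(BJ)/def2-TZVP//B3LYP-D3(BJ)/def2-SVP the barrier, counted from the reactant at its lowest located minimum, falls by 1.8 kcal/mol; both barriers are in electronic energy in the gas phase.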